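We start with the groups around the reacting atoms in `CC[C:9][O:8]C.C1CC1[SiH3:5]>>CC[C@H:9]([O:8]C)[SiH2:5]C1CC1`. On the left, C9 has two neighbours as drawn: the carbon of an ethyl group and O8, which carries a methyl group. Si5 has four neighbours in the other partner: a carbon of a cyclopropyl group, two hydrogens that we leave unlabelled, and H5. On the right, C9 has four neighbours: the ethyl carbon, O8, Si5 and the former H5. Si5 keeps its ring carbon and its two unnamed hydrogens, and C9 is now its fourth neighbour.

As drawn, from left to right, this step is an insertion of a singlet carbene into the Si-H bond of a hydrosilane.

Let us write down the bookkeeping. C9-Si5 forms, C9-H5 forms and Si5-H5 breaks. That gives us two new bonds and one lost bond, all on a single saddle point.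

Now to the word on the board that we use so easily. When we say "the barrier" of this saddle point, what exactly do we mean? Which energy are we quoting, and where do we start counting? How high is the climb on our chosen scale, and what happens to that number when we keep the structures and change the level?

Let us fix our terms: unless something else is named, an energy here is an electronic energy at ωB97M-V/def2-TZVP on geometries from B3LYP-D3(BJ)/def2-SVP in the gas phase and a barrier is counted from the complex of the two partners. For the climb out of the complex, the calculation gives a 4.6 kcal/mol barrier at ωB97M-V/def2-TZVP//B3LYP-D3(BJ)/def2-SVP in the gas phase, in electronic energy, above the complex of the two partners.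

Now we hold the structures still and ask what other levels make of this same saddle point. With the saddle point and the minima on both sides kept as optimised at B3LYP-D3(BJ)/def2-SVP, the barrier in electronic energy above the complex of the two partners in the gas phase comes to 3.6 kcal/mol at B3LYP-D3(BJ)/def2-SVP, 3.2 kcal/mol at M06-2X/6-31G(d), 0.8 kcal/mol at PBE0-D3(BJ)/def2-SVP, 6.2 kcal/mol at ωB97X-D/6-311+G(d,p) and 4.6 kcal/mol at ωB97M-V/def2-TZVP.

Each of these values can also be set against the level that produced the geometry, so we take them one at a time, with the differences written out on the board. Going from B3LYP-D3(BJ)/def2-SVP to M06-2X/6-31G(d)//B3LYP-D3(BJ)/def2-SVP, in electronic energy in the gas phase, moves the barrier, counted from the complex of the two partners, by 0.4 kcal/mol: the two values count as about the same. Next on the board, going from B3LYP-D3(BJ)/def2-SVP to PBE0-D3(BJ)/def2-SVP//B3LYP-D3(BJ)/def2-SVP, in electronic energy in the gas phase, lowers the barrier, counted from the complex of the two partners, by 2.8 kcal/mol. And for the third entry, going from B3LYP-D3(BJ)/def2-SVP to ωB97X-D/6-311+G(d,p)//B3LYP-D3(BJ)/def2-SVP, in electronic energy in the gas phase, raises the barrier, counted from the complex of the two partners, by 2.6 kcal/mol.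

That leaves one question for the end of the board: where does the step lead?

The step shows a reaction energy of -59.8 kcal/mol at ωB97M-V/def2-TZVP//B3LYP-D3(BJ)/def2-SVP in the gas phase, in electronic energy, between the minima at the two ends of the path.

The path shows a reaction energy of -61.0 kcal/mol at B3LYP-D3(BJ)/def2-SVP in the gas phase, in electronic energy, between the minima at the two ends of the path.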